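`[Cl:8][C:3][Cl:7].Fc1cccc([C:9]#[C:5]c2ccccc2)c1`

Two chlorines, Cl8 and Cl7, sit on C3, and each carbon of the triple bond carries an aromatic ring: C9 a benzene ring with a fluorine meta to the alkyne, C5 a plain phenyl ring. The reaction as drawn is `[Cl:8][C:3][Cl:7].Fc1cccc([C:9]#[C:5]c2ccccc2)c1>>Fc1cccc([C:9]2=[C:5](c3ccccc3)[C@:3]2([Cl:8])[Cl:7])c1`. The step drawn here, read from left to right, is an addition of a singlet carbene to an alkyne (a cyclopropene forms). The carbene `[Cl:8][C:3][Cl:7]` is dichlorocarbene: a single carbon, C3, with two bonds to chlorine and nothing else on it, neither hydrogen nor a carbon group. The alkyne `Fc1cccc([C:9]#[C:5]c2ccccc2)c1` is an internal one, with no hydrogen on C9 or C5. Its two ends differ as drawn. The ring on C9 holds the fluorine, two ring bonds away from the carbon that joins the alkyne, and the ring on C5 has no substituent at all. Five atoms carry labels in the reaction: C3, Cl8, Cl7, C9 and C5. The carbons of the two aromatic rings carry none. Two bonds form, C3-C9 and C3-C5, and both start from the same carbon, so the carbene carbon ends up joined to each end of the alkyne. C9-C5, a triple bond in the alkyne, is drawn as a double bond in the product. Nothing breaks as drawn. The product `Fc1cccc([C:9]2=[C:5](c3ccccc3)[C:3]2([Cl:8])[Cl:7])c1` has a new three-membered ring of C3, C9 and C5 with the double bond inside it; C3 now bears two chlorines and two ring bonds, while C9 and C5 each bear their aromatic ring. Counted from the complex of the two partners: electronic energies, gas phase, geometries from B3LYP-D3(BJ)/def2-SVP throughout. At M06-2X/def2-TZVP the saddle point lies 2.0 kcal/mol below the separated molecules and above the complex to which they first bind, 4.2 kcal/mol below them: the barriers here count from that complex. 2.2 kcal/mol at M06-2X/def2-TZVP, 2.4 kcal/mol at ωB97M-V/def2-TZVP: this step's barrier moves by +0.2 kcal/mol between the two. Among the 111 steps of its class computed alike the median move is +0.9 kcal/mol; between +0.4 kcal/mol and +1.6 kcal/mol lie eight of ten: this step lies under the lower end of that span. The barrier at M06-2X/def2-TZVP with the class's median added came within 0.7 kcal/mol of the barrier at ωB97M-V/def2-TZVP in eight of ten or more of these steps: allow for as much on a next step of the class. On this step itself 2.2 kcal/mol with the median added gives 3.1 kcal/mol, 0.7 kcal/mol from the 2.4 kcal/mol at ωB97M-V/def2-TZVP: within that allowance; the allowance is the longer of the span's two sides, so a step beyond the span's nearer end can still lie within the allowance; with nothing added the two barriers lie 0.2 kcal/mol apart; this step is itself among the 111 steps counted.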